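Let us put one molecule on the board and draw two arrows away from it. Both paths start from `[H]/[N:3]=[C:5](/N)[CH:7]=[O:2]`: an imine nitrogen N3 on C5, an amino group on that same carbon, and a carbonyl carbon C7 bonded to C5 and carrying the oxygen O2. What differs between the paths is which bonds change.

On path 1 the molecule closes onto itself, `[H]/[N:3]=[C:5](/N)[CH:7]=[O:2]>>N[C:5]12[O:2][CH:7]1[NH:3]2`. Two bonds form, C7-N3 and C5-O2. C7-O2 drops to a single bond, and C5-N3 drops to a single bond. In the product `N[C:5]12[NH:3][CH:7]1[O:2]2` the carbons C5 and C7 share N3 and O2 as bridges, the amino group stays on C5, and nothing has left the molecule.

On path 2 the molecule comes apart, `N/[C:5](=[N:3]/[H])[CH:7]=O>>N[C:5]#[N:3].O=[CH2:7]`. The hydrogen H3 on N3 goes over to C7: N3-H3 breaks and C7-H3 forms. C5-C7 breaks as well, and C5-N3 rises to a triple bond. Two fragments leave, `N#CN` and `C=O`.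

One path keeps the skeleton in one piece, the other cuts it in two. The transition states still share a shape: on each path the reacting atoms form a ring of four atoms. On path 1 those are C5, N3, C7 and O2; on path 2 they are C5, N3, H3 and C7.

We need a yardstick, and here bond orders are Wiberg bond orders in the IAO basis, at B3LYP-D3(BJ)/def2-SVP. That leaves us with three questions. How far has each changing bond come at its saddle point? How high does each saddle point stand? And what separates the two transition states?

Take path 1 and its two new bonds. C7-N3 has made 89% of its change in bond order at the transition state of path 1, and C5-O2 has made 74% of its change in bond order. Across the pair, the two forming bonds have made 82% of their change in bond order on average.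

Now path 2, where we watch the hydrogen on its way between N3 and C7. C7-H3 has made 69% of its change in bond order at the transition state of path 2, and N3-H3 has made 77% of its change in bond order. The carbon-carbon bond is the third one to look at: C5-C7 has made 23% of its change in bond order. Across all of them, the three forming and breaking bonds have made 56% of their change in bond order on average.

Time to put heights on these two saddle points. The level is ωB97M-V/def2-TZVP//B3LYP-D3(BJ)/def2-SVP in the gas phase and the energies are given in electronic energy, unless something else is named; a barrier is counted from the minimum at the reactant end of the path. In the calculation, going from path 1 to path 2 raises the barrier in electronic energy above the minimum at the reactant end of the path at ωB97M-V/def2-TZVP//B3LYP-D3(BJ)/def2-SVP in the gas phase by 6.8 kcal/mol, from 83.0 kcal/mol to 89.8 kcal/mol.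

Where does that leave our fork? Path 1 is favoured over path 2, of the paths computed: that is the verdict at ωB97M-V/def2-TZVP. The levels tried split evenly on this verdict, and we come back to that at the end of the board.

What sets the two transition states apart? We can ask where each one stands along its own path. The transition state of path 1 is late, and the transition state of path 2 is central.

How evenly do the bond changes run at each saddle point? The synchronicity at the transition state of path 1, 0.91, is larger than that at the transition state of path 2, 0.71.

Within path 2, how do the two bonds to the moving hydrogen stand against the carbon-carbon bond? At the transition state of path 2, C7-H3 is further along than C5-C7, and at the transition state of path 2, N3-H3 is further along than C5-C7.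

And the far ends of the two arrows, the cage on one side and the pair of fragments on the other? The reaction energy in electronic energy between the minima at the two ends of the path at ωB97M-V/def2-TZVP//B3LYP-D3(BJ)/def2-SVP in the gas phase on path 1, 79.9 kcal/mol, is higher than that on path 2, 19.8 kcal/mol.

One last look at the two saddle points. Path 1 has a barrier of 87.5 kcal/mol in electronic energy above the minimum at the reactant end of the path at B3LYP-D3(BJ)/def2-SVP in the gas phase on path 1. Path 2 has a barrier of 85.6 kcal/mol in electronic energy above the minimum at the reactant end of the path at B3LYP-D3(BJ)/def2-SVP in the gas phase on path 2.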